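`Brc1ccc(/[N:4]=[CH:6]/[CH:5]=[CH:1]\[CH3:8])cc1`

Take the two bonds at stake by name, H8-N4 and H8-C8, in this reaction: `Brc1ccc(/[N:4]=[CH:6]/[CH:5]=[CH:1]\[CH3:8])cc1>>Brc1ccc([NH:4]/[CH:6]=[CH:5]\[CH:1]=[CH2:8])cc1`. You have to make H8-N4 and break H8-C8. The step drawn here, read from left to right, is a [1,5] sigmatropic shift of hydrogen from a methyl group, cis to the imine carbon and facing the lone pair of nitrogen, to the nitrogen of a 1-azadiene, giving a dienamine. What does the reactant look like? Read along its chain and you meet N4, C6, C5, C1 and C8, with a para-bromophenyl ring on N4. Across the C6-N4 double bond, the ring and C5 are drawn trans. Where are the hydrogens? N4 has none, C6, C5 and C1 carry one each, and C8, the methyl carbon, carries three, H8 among them. And what happens to the chain between N4 and C8? C6-N4 drops to a single bond, C5-C6 rises to a double bond, C1-C5 drops to a single bond, and C8-C1 rises to a double bond. What do you find new in the product? N4 now bears the former H8 beside the ring and C6, C8 is a methylene end, and the new C5-C6 double bond is drawn with N4 and C1 cis. Counted from the reactant at its lowest located minimum: electronic energies, gas phase, geometries from B3LYP-D3(BJ)/def2-SVP throughout. This step's barrier is 27.8 kcal/mol at B3LYP/def2-SVP and 26.4 kcal/mol at B3LYP-D3(BJ)/def2-SVP: it moves by -1.4 kcal/mol. The class's own record, 193 steps computed alike: a median move of -0.7 kcal/mol, eight of ten from -1.4 kcal/mol to -0.4 kcal/mol: this step lies at the lower edge of that span. The class's median added to the barrier at B3LYP/def2-SVP estimates the barrier at B3LYP-D3(BJ)/def2-SVP for a next step computed alike, 0.7 kcal/mol being the allowance: the sum lay that near in eight of ten or more of the steps counted. 1.4 kcal/mol is this step's miss with nothing added, 0.7 kcal/mol its miss with the median added (27.8 kcal/mol gives 27.1 kcal/mol, against 26.4 kcal/mol at B3LYP-D3(BJ)/def2-SVP); the second is within the allowance. The 193 steps counted include this step.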